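The question is which bonds change in the step `C/[N:9]=[N+:7](\C)[N-:2]C(=O)C(F)(F)F.CC(=O)[C:6]#[CH:8]>>CC(=O)[C:6]1=[CH:8][N:2](C(=O)C(F)(F)F)[N:7](C)[N:9]1C`, and where its barrier stands among steps computed alike.

In `C/[N:9]=[N+:7](\C)[N-:2]C(=O)C(F)(F)F` three nitrogen atoms form an open chain, N9, N7, N2. N9 carries a methyl group and is doubly bonded to N7. N7, the middle atom, bears a second methyl group and the formal positive charge. N2 bears the formal negative charge and a trifluoroacetyl group, whose carbonyl carbon is bonded directly to N2 and whose three fluorine atoms sit on the neighbouring carbon. In `[CH:8]#[C:6]C(C)=O` a triple bond joins C6 and C8. C6 bears an acetyl group, its carbonyl carbon bonded directly to C6, and C8 bears a hydrogen atom at the open end of the alkyne.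

The step drawn here, read from left to right, is a 1,3-dipolar cycloaddition of an azimine to an alkyne.

The reacting ends of the chain are N9 and N2. N9 meets the carbon that bears the acetyl group, and N9-C6 forms. N2 meets the carbon that bears the hydrogen atom, and N2-C8 forms. Two bonds form and none breaks. N9-N7 drops to a single bond, and the triple bond C6-C8 drops to a double bond. The two new bonds close a five-membered ring of N2, N7, N9, C6 and C8, and the formal charges of the chain are gone. In this ring N9 and N7 each bear a methyl group, N2 bears the trifluoroacetyl group, C6 the acetyl group and C8 the hydrogen atom.

Both barriers are electronic energies in the gas phase, counted from the complex of the two partners, on geometries from B3LYP-D3(BJ)/def2-SVP. At B3LYP-D3(BJ)/def2-SVP the saddle point lies 0.4 kcal/mol below the separated molecules and above the complex to which they first bind, 14.2 kcal/mol below them: the barriers here count from that complex. The depth of the complex is no sharp number here: in a double-zeta basis close partners borrow each other's basis functions, and that lowers both the complex and the transition state by a few kcal/mol against the separated molecules.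

From B3LYP-D3(BJ)/def2-SVP to ωB97M-V/def2-TZVP this step's barrier goes from 13.8 kcal/mol to 16.9 kcal/mol: by +3.1 kcal/mol. Its class, 304 steps computed alike, has a median of +3.1 kcal/mol for that change, with eight of ten from +1.9 kcal/mol to +4.6 kcal/mol: this step lies inside that span. Add the class's median to a barrier at B3LYP-D3(BJ)/def2-SVP: in eight of ten or more of these steps the sum lay within 1.5 kcal/mol of the barrier at ωB97M-V/def2-TZVP; on a next step of the class allow for as much. For this step the sum is 16.9 kcal/mol and the barrier at ωB97M-V/def2-TZVP 16.9 kcal/mol: 0.0 kcal/mol apart, within the allowance; taken as it is, the barrier at B3LYP-D3(BJ)/def2-SVP misses that at ωB97M-V/def2-TZVP by 3.1 kcal/mol; this step is itself among the 304 steps counted.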